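The reactant `C[CH2:3][C@@:2](C)(N)[CH2:9][CH:5]=O` is an open chain with a quaternary carbon at its centre. C2 bears four groups: a methyl group, an amino group, the ethyl group that begins at C3, and the methylene carbon C9. C9 in turn is bonded to C5, the carbon of the aldehyde group. The products are `C[C:2](N)=[CH2:9]`, in which C2 keeps its methyl and amino groups, and `C[CH2:3][CH:5]=O`, in which the ethyl group is attached to the aldehyde carbon. Reading the two sides against each other gives the list of changes. C2-C3 breaks. C9-C5 breaks. C3-C5 forms. C2-C9 rises to a double bond. The four reacting atoms C2, C3, C5 and C9 form a ring of four atoms at the transition state.

From these structures alone the forecaster reasoned that moving an alkyl carbon through a four-centred arrangement would be electronically unfavourable, and it thought an alkyl carbon a poor migrating group, so that the barrier should be very high. The forecaster argued that the lone pair of the amino group could support C2 as the ethyl group departs, so that C2-C3 should change before C9-C5. It pictured C9-C5 lengthening only once C3 would have swung toward the aldehyde carbon. The forecaster concluded that the path would run in two stages around one saddle point, and that this saddle point would be central.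

To follow the path, two conventions are needed: bond orders are Wiberg bond orders in the IAO basis and charges are IAO charges, and barriers are counted from the minimum at the reactant end of the path; unless something else is named they are given in electronic energy, in the gas phase, at B3LYP-D3(BJ)/def2-SVP.

The place to look is the top of the energy profile, where the position of C3 between its old partner C2 and its new partner C5 can be read, along with the state of the bond from C9 to the aldehyde carbon: 42% into the stretch of the path in which the bonds change, the electronic energy at B3LYP-D3(BJ)/def2-SVP in the gas phase stands at 63.3 kcal/mol above the minimum at the reactant end of the path; C3-C5 is 2.05 Å long (bond order 0.49), C2-C3 is 2.47 Å long (0.22), C9-C5 is 1.56 Å long (0.88). Where is the saddle point? In the calculation, the transition state lies at 42% of the stretch of the path in which the bonds change. On its position, the blind forecast that the transition state would be central holds: judged by how far the bond changes have come, the transition state is central.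

The climb from the reactant end comes out as a barrier of 63.3 kcal/mol in electronic energy above the minimum at the reactant end of the path at B3LYP-D3(BJ)/def2-SVP in the gas phase. A single-point energy on the same geometry yields a barrier of 70.1 kcal/mol in electronic energy above the minimum at the reactant end of the path at ωB97M-V/def2-TZVP//B3LYP-D3(BJ)/def2-SVP in the gas phase. As for the height, the blind forecast of 72.0 kcal/mol for the barrier in electronic energy above the minimum at the reactant end of the path at B3LYP-D3(BJ)/def2-SVP in the gas phase lies 8.7 kcal/mol over the calculated value.

What remains to be asked at the saddle point is how the two breaking bonds compare. At the transition state, C2-C3 is further along than C9-C5. The new bond can be set against the same partner: at the transition state, C9-C5 is less advanced than C3-C5.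

Beyond the saddle point the bond to watch is the link between C9 and C5, the one that still ties the two product fragments to each other. Further toward the product end, 74% into the stretch of the path in which the bonds change, the electronic energy at B3LYP-D3(BJ)/def2-SVP in the gas phase stands at 39.0 kcal/mol above the minimum at the reactant end of the path; C3-C5 is 1.57 Å long (bond order 0.95), C2-C3 is 2.74 Å long (0.00), C9-C5 is 1.85 Å long (0.51).

The sequence of the two breaking bonds over the whole path can now be stated. The blind forecast that C2-C3 would change before C9-C5 along the path holds: along the path C2-C3 changes before C9-C5. Whether that sequence divides the path into separate parts is a different question, and here the forecast that the path would run in two stages does not hold: along the path the bonds change in one stage.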